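The forecaster could see the structures, the bonds that change, the level and the medium; it could see no number of the calculation. The drawing it worked from is `CC/[CH:5]=[N+:6](/C)[CH2-:1].C/[CH:7]=[CH:2]\OC(F)(F)F>>CC[C@@H:5]1[N:6](C)[CH2:1][C@@H:2](OC(F)(F)F)[C@H:7]1C`.

As drawn, from left to right, this step is a 1,3-dipolar cycloaddition of an azomethine ylide to an alkene.

Partner A is `[CH2-:1]/[N+:6](C)=[CH:5]\CC`, which bears C1, C5 and N6, and partner B is `C/[CH:7]=[CH:2]\OC(F)(F)F`, which bears C2 and C7. Two bonds form, C5-C7 and C1-C2, and they close a ring of five atoms. C5 carries an ethyl group, C7 a methyl group, C2 the trifluoromethoxy group and C1 two hydrogens.

What could be said from the drawing alone? The forecaster reasoned that partner A was an unstabilized and reactive ylide. It expected C1 and C2 to be the better-matched pair of ends, on electronic grounds and with the smaller groups. The forecaster concluded that C1-C2 would run clearly ahead of C5-C7 at the transition state. The forecaster reasoned that a reactive ylide and a modestly polarized alkene should give a low but real barrier. The forecaster expected both forming bonds to be long and the transition state to lie early.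

Where does the saddle point stand? The transition state carries a single imaginary frequency of 315i cm-1. Between the ethyl-bearing and the methyl-bearing carbons, the calculation finds a C5-C7 distance of 2.44 Å at the transition state. The forecast of 2.45 Å for C5-C7 proved 0.01 Å too long, which counts as a hit.

At the opposite end of the dipole stands a C1-C2 distance of 2.45 Å. The forecast of 2.20 Å for C1-C2 proved 0.25 Å too short.

Next comes the bonding at that point. Bond orders are Wiberg bond orders in the IAO basis and charges are IAO charges, at B3LYP-D3(BJ)/def2-SVP. The optimised structure has C5-C7 with a bond order of 0.26 at the transition state and C1-C2 with a bond order of 0.26. The old framework of the two partners shows C5-N6 with a bond order of 1.31, C1-N6 with a bond order of 1.33 and C7-C2 with a bond order of 1.62. C5-C7 has made 25% of its change in bond order, and C1-C2 has made 24% of its change in bond order. The two forming bonds have made 25% of their change in bond order on average. The blind forecast that the transition state would be early holds: the transition state is early.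

How do the two new bonds share the work? At the transition state, C5-C7 and C1-C2 are about equally far along, with a synchronicity of 0.99 at the transition state. The blind forecast that C1-C2 would run clearly ahead of C5-C7 does not hold. Along the path the bonds change in one stage, and along the path C5-C7 and C1-C2 change together.

Which way does electron density travel between the partners? The gap from the HOMO of partner A to the LUMO of partner B at B3LYP-D3(BJ)/def2-SVP, 4.2 eV, is smaller than the gap from the HOMO of partner B to the LUMO of partner A at B3LYP-D3(BJ)/def2-SVP, 7.1 eV. At the transition state, partner A has given up 0.18 e of charge at the transition state, and partner B has taken up 0.18 e of charge at the transition state. On the methylene end of the dipole, the reacting carbon starts as C1 with a charge of -0.41 e at the reactant end of the path and arrives as C1 with a charge of -0.29 e at the transition state.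

What remains is the energy of the step. Energies are given in electronic energy at ωB97M-V/def2-TZVP//B3LYP-D3(BJ)/def2-SVP in the gas phase and a barrier is counted from the separated molecules, unless something else is named. Bending each partner into its transition-state shape has a price. The electronic distortion energy of partner A at B3LYP-D3(BJ)/def2-SVP in the gas phase, 8.5 kcal/mol, and that of partner B, 7.9 kcal/mol, are about the same. Set against that price stands an electronic interaction energy of -17.3 kcal/mol between the two distorted partners at the transition state at B3LYP-D3(BJ)/def2-SVP in the gas phase. Across the whole step, the two sides are separated by a reaction energy of -72.8 kcal/mol in electronic energy between the separate, relaxed molecules of the two sides at ωB97M-V/def2-TZVP//B3LYP-D3(BJ)/def2-SVP in the gas phase.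

The climb itself comes out as a 2.9 kcal/mol barrier in electronic energy above the separated molecules at ωB97M-V/def2-TZVP//B3LYP-D3(BJ)/def2-SVP in the gas phase. The blind forecast of 11.0 kcal/mol for the barrier in electronic energy above the separated molecules at ωB97M-V/def2-TZVP//B3LYP-D3(BJ)/def2-SVP in the gas phase proved 8.1 kcal/mol too high.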